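Change the fluorinated group hanging off an aldehyde, and how far does the barrier move when a diene adds across its carbonyl?

The pentafluorophenyl case, as drawn, is `C[C:5]([CH:9]=[CH2:8])=[CH2:3].Fc1c(F)c(F)c(C[CH:1]=[O:2])c(F)c1F>>C[C:5]1=[CH:9][CH2:8][C@@H:1](Cc2c(F)c(F)c(F)c(F)c2F)[O:2][CH2:3]1`. The diene is `[CH2:8]=[CH:9][C:5](=[CH2:3])C`, with a methyl group on C5, and this diene comes back in every member. Its two ends are C3 and C8. The aldehyde offers C1 and O2. Two bonds form, C8-C1 and C3-O2, and in all four members the reacting atoms make a ring of six atoms at the transition state: C1, O2, C3, C5, C9 and C8. Inside that ring the drawing shifts the double bonds around. C1-O2 drops to a single bond, C5-C3 and C8-C9 each drop to a single bond, and C9-C5 rises to a double bond. In the product the methyl group is still on C5, the oxygen O2 links C1 to C3, and the double bond of the new ring lies between C5 and C9.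

What changes from member to member sits in one place: the group on C1. In all four, C1 carries a methylene, and what hangs on that methylene is the variable. The diene side is untouched, and the reacting atoms keep their labels throughout.

Three members put a phenyl ring on that methylene. In the pentafluorophenyl member, `[O:2]=[CH:1]Cc1c(F)c(F)c(F)c(F)c1F`, every free ring position bears fluorine. The 4-fluorophenyl member, `[O:2]=[CH:1]Cc1ccc(F)cc1`, has a single fluorine opposite the methylene. The 3,5-difluorophenyl member, `[O:2]=[CH:1]Cc1cc(F)cc(F)c1`, has two fluorines on the ring with one ring carbon between them, and the two ring positions next to the methylene carry hydrogen. The fluoro member, `[O:2]=[CH:1]CF`, is the fourth. Its one fluorine sits directly on the methylene, two bonds from C1, and it has no phenyl ring. The series falls into two groups as drawn: three with a phenyl ring between the fluorines and C1, and one with fluorine on the methylene itself.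

That leaves some plain questions for anyone planning such a ring closure. Does the count of fluorines put the barriers in order? Does a fluorine on the methylene do something that ring fluorines do not? And does anything else change from member to member along with the barrier?

To compare them I need one yardstick: unless the sentence names something else, read every energy as electronic energy at ωB97M-V/def2-TZVP on geometries from B3LYP-D3(BJ)/def2-SVP in the gas phase and every barrier as measured from the separated molecules. For the four additions, then, in rising order of the barrier in electronic energy above the separated molecules at ωB97M-V/def2-TZVP//B3LYP-D3(BJ)/def2-SVP in the gas phase: the fluoro member, 23.9 kcal/mol, and the 3,5-difluorophenyl member, 24.0 kcal/mol, and the pentafluorophenyl member, 24.6 kcal/mol, and the 4-fluorophenyl member, 24.8 kcal/mol, about the same. From those four values comes a range of 0.9 kcal/mol between the lowest and the highest value of the barrier in electronic energy above the separated molecules at ωB97M-V/def2-TZVP//B3LYP-D3(BJ)/def2-SVP in the gas phase in the series. Next to it stands a range of 1.2 kcal/mol between the lowest and the highest value of the barrier in electronic energy above the separated molecules at B3LYP-D3(BJ)/def2-SVP in the gas phase in the series.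

A synthetic chemist looks at the product side next. Does the reaction energy change from member to member along with the barrier? On a phenyl ring with five fluorines, the calculation has a reaction energy for the pentafluorophenyl member of -29.8 kcal/mol in electronic energy between the separate, relaxed molecules of the two sides at ωB97M-V/def2-TZVP//B3LYP-D3(BJ)/def2-SVP in the gas phase. For one fluorine opposite the methylene, closing the ring comes with a reaction energy for the 4-fluorophenyl member of -29.1 kcal/mol in electronic energy between the separate, relaxed molecules of the two sides at ωB97M-V/def2-TZVP//B3LYP-D3(BJ)/def2-SVP in the gas phase. Fluorine directly on the methylene brings a reaction energy for the fluoro member of -30.4 kcal/mol in electronic energy between the separate, relaxed molecules of the two sides at ωB97M-V/def2-TZVP//B3LYP-D3(BJ)/def2-SVP in the gas phase. With two fluorines on the ring, the closure carries a reaction energy for the 3,5-difluorophenyl member of -29.9 kcal/mol in electronic energy between the separate, relaxed molecules of the two sides at ωB97M-V/def2-TZVP//B3LYP-D3(BJ)/def2-SVP in the gas phase.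

Now the transition states, and how far the two new bonds have come. By bond order is meant the Wiberg bond order in the IAO basis, by charge the IAO charge, at B3LYP-D3(BJ)/def2-SVP. The transition state is central in all four members. How long are the two new bonds in each member? The optimised structures show lengths of 2.03 Å for C8-C1 and 2.07 Å for C3-O2 at the transition state of the pentafluorophenyl member and lengths of 2.01 Å for C8-C1 and 2.08 Å for C3-O2 at the transition state of the 4-fluorophenyl member. Beside those stand lengths of 2.03 Å for C8-C1 and 2.08 Å for C3-O2 at the transition state of the fluoro member and lengths of 2.03 Å for C8-C1 and 2.08 Å for C3-O2 at the transition state of the 3,5-difluorophenyl member. On the progress of the two bonds, at the transition state of the 4-fluorophenyl member, C3-O2 is less advanced than C8-C1.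

Last comes charge, one atom at a time. C1 is the reacting atom that carries the varied group, and the group differs on it in all four members. What charge does C1 hold at the transition state across the series? The saddle points show C1 with a charge of 0.17 e at the transition state of the pentafluorophenyl member and C1 with a charge of 0.17 e at the transition state of the 4-fluorophenyl member. Then come C1 with a charge of 0.15 e at the transition state of the fluoro member and C1 with a charge of 0.17 e at the transition state of the 3,5-difluorophenyl member.

And what of O2, the other end of the carbonyl, which is taking up its new bond to C3 in the same step? Its saddle points show O2 with a charge of -0.45 e at the transition state of the pentafluorophenyl member and O2 with a charge of -0.46 e at the transition state of the 4-fluorophenyl member. Then come O2 with a charge of -0.45 e at the transition state of the fluoro member and O2 with a charge of -0.46 e at the transition state of the 3,5-difluorophenyl member.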